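Take a look at the step on the board, as drawn: `COC(=O)[C:8]1=[C:1](C)[CH2:7][O:9][C:5](=O)[CH2:4]1>>COC(=O)[C:8]([C:1](C)=[CH2:7])=[CH2:4].O=[C:5]=[O:9]`. Which bonds have to be made and broken? C4-C5 breaks, and C7-O9 breaks. C4-C8 rises to a double bond, C1-C7 rises to a double bond, and O9-C5 rises to a double bond. C8-C1 drops to a single bond. The ester group on C8 and the methyl group on C1 ride along unchanged. The reactant holds a six-membered ring, and neither product has a ring. As drawn, from left to right, this step is a retro-hetero-Diels-Alder loss of carbon dioxide from a 3,6-dihydro-2-pyranone to a diene.

So what is open? How high is the barrier of this step? And when you say "the barrier", which energy do you mean, counted from where, by which method, in which medium? Fix the terms for now: unless something else is named, an energy here is an electronic energy at ωB97M-V/def2-TZVP on geometries from B3LYP-D3(BJ)/def2-SVP in the gas phase, and a barrier is counted from the reactant at its lowest located minimum. How high, then? For this saddle point the calculation gives a 50.7 kcal/mol barrier in electronic energy above the reactant at its lowest located minimum at ωB97M-V/def2-TZVP//B3LYP-D3(BJ)/def2-SVP in the gas phase.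

From where do you count? This step has one reactant, so no pair of partners comes in. You have two candidates for the starting point. The second candidate gives a 50.7 kcal/mol barrier in electronic energy above the minimum at the reactant end of the path at ωB97M-V/def2-TZVP//B3LYP-D3(BJ)/def2-SVP in the gas phase.

What about the method? Keep the geometries and change the functional. On the geometries optimised at B3LYP-D3(BJ)/def2-SVP, the saddle point's and those of the minima on both sides, the barrier in electronic energy above the reactant at its lowest located minimum in the gas phase comes to 44.8 kcal/mol at B3LYP-D3(BJ)/def2-SVP, 51.1 kcal/mol at M06-2X/6-311+G(d,p), 47.8 kcal/mol at PBE0-D3(BJ)/def2-TZVP, 49.9 kcal/mol at ωB97X-D/def2-TZVP and 50.7 kcal/mol at ωB97M-V/def2-TZVP. How far does each one stand from the level of the geometries? Take them in turn. In electronic energy in the gas phase, the change from B3LYP-D3(BJ)/def2-SVP to PBE0-D3(BJ)/def2-TZVP//B3LYP-D3(BJ)/def2-SVP raises the barrier, counted from the reactant at its lowest located minimum, by 3.0 kcal/mol. Next, in electronic energy in the gas phase, the change from B3LYP-D3(BJ)/def2-SVP to ωB97X-D/def2-TZVP//B3LYP-D3(BJ)/def2-SVP raises the barrier, counted from the reactant at its lowest located minimum, by 5.1 kcal/mol. And in electronic energy in the gas phase, the change from B3LYP-D3(BJ)/def2-SVP to M06-2X/6-311+G(d,p)//B3LYP-D3(BJ)/def2-SVP raises the barrier, counted from the reactant at its lowest located minimum, by 6.3 kcal/mol.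

Last come the continuum media: two media, with two models each. For the first medium, going from the gas phase to a conductor-like polarizable continuum model of acetonitrile at B3LYP-D3(BJ)/def2-SVP, in electronic energy, lowers the barrier, counted from the reactant at its lowest located minimum, by 1.4 kcal/mol, while going from the gas phase to the SMD (solvation model based on density) continuum model of acetonitrile at B3LYP-D3(BJ)/def2-SVP, in electronic energy, moves the barrier, counted from the reactant at its lowest located minimum, by 0.8 kcal/mol, which counts as about the same. For the second medium, going from the gas phase to a conductor-like polarizable continuum model of toluene at B3LYP-D3(BJ)/def2-SVP, in electronic energy, moves the barrier, counted from the reactant at its lowest located minimum, by 0.7 kcal/mol, which counts as about the same, while going from the gas phase to the SMD (solvation model based on density) continuum model of toluene at B3LYP-D3(BJ)/def2-SVP, in electronic energy, moves the barrier, counted from the reactant at its lowest located minimum, by 0.1 kcal/mol, which counts as about the same.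

Where does the step lead? The far end of the path holds the diene and carbon dioxide. For that end the calculation gives a 1.8 kcal/mol reaction energy in electronic energy between the minima at the two ends of the path at B3LYP-D3(BJ)/def2-SVP in the gas phase, next to a 1.6 kcal/mol reaction energy in electronic energy between the minima at the two ends of the path at ωB97M-V/def2-TZVP//B3LYP-D3(BJ)/def2-SVP in the gas phase.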